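`C[C:4]1=[CH:5][C@H:8](C)[C:2](=[O:3])[CH2:6]1>>C[C:4](/[CH:5]=[CH:8]/C)=[CH2:6].[C-:2]#[O+:3]`

`C[C@@H:8]1[CH:5]=[C:4](C(F)(F)F)[CH2:6][C:2]1=[O:3]>>C/[CH:8]=[CH:5]/[C:4](C(F)(F)F)=[CH2:6].[C-:2]#[O+:3]`

Read from left to right, both reactions drawn here are of one class: each is a cheletropic loss of carbon monoxide from a cyclic ketone to a diene.

Both reactions start from a five-membered cyclic ketone with the same ring skeleton: the carbonyl carbon C2 bears O3 and is bonded to the ring methylene C6 and to C8, a stereocentre that carries a methyl group in both reactants. C6 is bonded to C4, C4 is joined to C5 by the ring double bond, and C5 closes the ring to C8. In both members the same two bonds break, C8-C2 and C6-C2, and no new bond forms between atoms that were unbonded. C2 leaves the ring with O3, and C2-O3 rises to the triple bond of carbon monoxide. In the remaining chain of four carbon atoms, C4-C6 and C8-C5 each rise to a double bond, and C5-C4 drops to a single bond. The one group that is changed stands on C4: a methyl group in the methyl member, a trifluoromethyl group in the trifluoromethyl member. C4 belongs to neither breaking bond; it is directly bonded to C6, one end of C6-C2. The products are carbon monoxide and an open-chain diene that carries the varied group on C4 and the methyl group on C8, with C6 as its methylene end.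

The zero of both barriers is the reactant at its lowest located minimum; every barrier below is an electronic energy in the gas phase; no lower barrier is named where the two lie within 1.0 kcal/mol; one set of geometries, from B3LYP-D3(BJ)/def2-SVP, serves both levels. At B3LYP-D3(BJ)/def2-SVP the barrier is 52.8 kcal/mol for the methyl member and 51.5 kcal/mol for the trifluoromethyl member; between the two lies a gap of 1.3 kcal/mol, the trifluoromethyl member being the lower. The methyl member comes to a barrier of 49.1 kcal/mol at B3LYP-D3(BJ)/def2-TZVP, the trifluoromethyl member to one of 47.8 kcal/mol; between the two lies a gap of 1.3 kcal/mol, the trifluoromethyl member being the lower. Going from B3LYP-D3(BJ)/def2-SVP to B3LYP-D3(BJ)/def2-TZVP, the barrier of the methyl member moves by -3.7 kcal/mol, that of the trifluoromethyl member by -3.7 kcal/mol: taken as the trifluoromethyl member's barrier less the methyl member's, the gap is -1.3 kcal/mol before the change and after, no move to the tenth. With 320 pairs of 264 reactions of this class counted, a barrier's move has a median size of 3.4 kcal/mol, a gap's move one of 0.2 kcal/mol, and eight of ten gaps move by no more than 0.5 kcal/mol; where the gap is called at B3LYP-D3(BJ)/def2-SVP, in 131 pairs, the order holds at B3LYP-D3(BJ)/def2-TZVP in 107, turns in none and is too close to call in 24; this pair is one of those counted. If a further pair of this class is in question, the gap at B3LYP-D3(BJ)/def2-SVP stands for the gap at B3LYP-D3(BJ)/def2-TZVP, give or take 0.5 kcal/mol in eight cases of ten; a barrier by itself moves by 3.4 kcal/mol in the median, at least twice as far as a gap (0.2 kcal/mol); these numbers leave aside how near either level comes to the truth. With 0.0 kcal/mol, the move of this pair's gap lies within the 0.5 kcal/mol that eight of ten keep; and the order stands: the lower barrier is the trifluoromethyl member's at B3LYP-D3(BJ)/def2-SVP and at B3LYP-D3(BJ)/def2-TZVP.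

How often such an estimate holds was counted on some computed cases of the class; for further cases it may hold less often.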